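Start with what the two molecules carry. The diene `Cl/[CH:2]=[CH:6]\[CH:1]=[CH2:4]` has a chlorine on C2, one end of its four-carbon chain, while the other end, C4, is a plain methylene. Between them sit C6 and C1, each with one hydrogen. The partner `O=C(C(F)(F)F)[CH:7]=[CH2:9]` is a vinyl ketone: C7 is bonded directly to the carbonyl carbon, which in turn holds the trifluoromethyl group, and C9 is an unsubstituted methylene end.

The product `O=C(C(F)(F)F)[C@@H:7]1[C@H:2](Cl)[CH:6]=[CH:1][CH2:4][CH2:9]1` tells which ends meet. C4-C9 forms, joining the two methylene ends, and C2-C7 forms, joining the chlorine-bearing carbon to the carbon next to the ketone. C4-C1, C6-C2 and C9-C7 each drop to a single bond, and C1-C6 rises to a double bond. The drawn product is a cyclohexene with the chlorine and the trifluoroacetyl group on neighbouring carbons.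

At the saddle point the reacting atoms form a ring of six atoms, with the diene s-cis and the approach exo. How high is this saddle point above the two free molecules, and how does that number depend on the level named beside it? A word on conventions comes before any energy: the level is B3LYP-D3(BJ)/def2-SVP in the gas phase and the energies are given in electronic energy, unless something else is named; a barrier is counted from the separated molecules. The geometries of the saddle point and of the minima on both sides were optimised there, and every other level is a single point on those geometries.

At the geometry's own level the calculation finds a barrier of 12.9 kcal/mol in electronic energy above the separated molecules at B3LYP-D3(BJ)/def2-SVP in the gas phase. The product side comes with a reaction energy in electronic energy between the separate, relaxed molecules of the two sides at B3LYP-D3(BJ)/def2-SVP in the gas phase that comes to -46.0 kcal/mol.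

Now the other levels, one name at a time. With the other basis set the result is a barrier of 13.5 kcal/mol in electronic energy above the separated molecules at B3LYP-D3(BJ)/6-31G(d)//B3LYP-D3(BJ)/def2-SVP in the gas phase, and going from B3LYP-D3(BJ)/def2-SVP to B3LYP-D3(BJ)/6-31G(d)//B3LYP-D3(BJ)/def2-SVP, in electronic energy in the gas phase, moves the barrier, counted from the separated molecules, by 0.6 kcal/mol, which counts as about the same. Next in the list stands a barrier of 23.5 kcal/mol in electronic energy above the separated molecules at B3LYP/6-31G(d)//B3LYP-D3(BJ)/def2-SVP in the gas phase. Set against the starting value, going from B3LYP-D3(BJ)/def2-SVP to B3LYP/6-31G(d)//B3LYP-D3(BJ)/def2-SVP, in electronic energy in the gas phase, raises the barrier, counted from the separated molecules, by 10.6 kcal/mol. The reaction energy is affected as well: the single points yield a reaction energy in electronic energy between the separate, relaxed molecules of the two sides at B3LYP/6-31G(d)//B3LYP-D3(BJ)/def2-SVP in the gas phase that comes to -36.6 kcal/mol.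

What do the two remaining names give? One of them returns a barrier of 17.4 kcal/mol in electronic energy above the separated molecules at M06-2X/6-31G(d)//B3LYP-D3(BJ)/def2-SVP in the gas phase, and going from B3LYP-D3(BJ)/def2-SVP to M06-2X/6-31G(d)//B3LYP-D3(BJ)/def2-SVP, in electronic energy in the gas phase, raises the barrier, counted from the separated molecules, by 4.5 kcal/mol. For the other, the computed value is a barrier of 11.2 kcal/mol in electronic energy above the separated molecules at PBE0-D3(BJ)/def2-SVP//B3LYP-D3(BJ)/def2-SVP in the gas phase, and going from B3LYP-D3(BJ)/def2-SVP to PBE0-D3(BJ)/def2-SVP//B3LYP-D3(BJ)/def2-SVP, in electronic energy in the gas phase, lowers the barrier, counted from the separated molecules, by 1.7 kcal/mol.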